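`[CH:1]#[N+:6][CH2-:8].O=[N+]([O-])/[CH:2]=[CH:9]/C(F)(F)F`

Two carbon-carbon bonds have to be made in this case: C1-C2 forms and C8-C9 forms. No bond of the drawn structures is broken outright. The three-atom partner is `[CH:1]#[N+:6][CH2-:8]`, in which C1 and C8 are the two carbon ends and N6, with a formal positive charge, stands between them; C8 is drawn with the formal negative charge. The second partner is `O=[N+]([O-])/[CH:2]=[CH:9]/C(F)(F)F`, an alkene whose C2 bears the nitro group and whose C9 bears the trifluoromethyl group. Each end of the three-atom unit is joined to one alkene carbon, so a ring closes, and the product `O=[N+]([O-])[C@H:2]1[CH:1]=[N:6][CH2:8][C@@H:9]1C(F)(F)F` is a five-membered ring. In it C2-C9 drops to a single bond. The nitro group and the trifluoromethyl group end up on neighbouring ring carbons, and the carbon-nitrogen double bond that remains lies between C1 and N6.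

The drawn structures leave several matters open. Where on the path does the transition state lie? Which of the two new bonds has come further there? Do the bond changes run in one stage or in several? How high is the barrier, and where does the energy stand when the ring is almost closed?

Some conventions are needed for what follows. For the electronic quantities, charges are IAO charges and bond orders are Wiberg bond orders in the IAO basis. For the energies, the level is B3LYP-D3(BJ)/def2-SVP in the gas phase and the energies are given in electronic energy, unless something else is named; a barrier is counted from the complex of the two partners.

The location of the saddle point is taken up to begin with: in the calculation, the transition state comes at 23% of the stretch of the path in which the bonds change. Judged by how far the bond changes have come, the transition state is early. The two carbon-carbon contacts can be inspected at a point of the path close by, where the distances from each end of the three-atom unit to its alkene carbon are the quantities of interest: 25% into the stretch of the path in which the bonds change, the electronic energy at B3LYP-D3(BJ)/def2-SVP in the gas phase stands at 1.6 kcal/mol above the complex of the two partners; C1-C2 is 2.46 Å long (bond order 0.20), C8-C9 is 2.51 Å long (0.21). On the relative progress of the two contacts, the computed bond orders show that at the transition state, C8-C9 and C1-C2 are about equally far along.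

The height of the saddle point comes out as a 1.6 kcal/mol barrier in electronic energy above the complex of the two partners at B3LYP-D3(BJ)/def2-SVP in the gas phase. A single-point evaluation on the same geometries yields a 2.5 kcal/mol barrier in electronic energy above the complex of the two partners at ωB97M-V/def2-TZVP//B3LYP-D3(BJ)/def2-SVP in the gas phase.

Beyond the saddle point the question is how the two bond changes are distributed over the remaining path. For one of the new bonds, C1-C2 is half changed at 55% of the stretch of the path in which the bonds change; for the other, C8-C9 is half changed at 50% of that stretch. As to the overall form of the process, along the path the bonds change in one stage.

What remains is the product end of the path. There the things to look at are again the two new ring bonds, their lengths and bond orders, and the energy relative to the complex from which the reaction set out: 99% into the stretch of the path in which the bonds change, the electronic energy at B3LYP-D3(BJ)/def2-SVP in the gas phase stands at 56.7 kcal/mol below the complex of the two partners; C1-C2 is 1.63 Å long (bond order 0.92), C8-C9 is 1.69 Å long (0.92).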